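`C[N:9]([SiH3:8])[CH:2]=[O:1]>>C/[N:9]=[CH:2]/[O:1][SiH3:8]`

`COc1cccc([C:2](=[O:1])[N:9](C)[SiH3:8])c1>>COc1cccc(/[C:2]([O:1][SiH3:8])=[N:9]\C)c1`

Read from left to right, both reactions drawn here are of one class: each is a 1,3-shift of a silyl group from nitrogen to oxygen.

Four atoms react in the same way in both: the carbonyl carbon C2, its oxygen O1, the nitrogen N9 and the silicon Si8. Each reactant is an amide in which C2 is double-bonded to O1 and single-bonded to N9. N9 also carries a methyl group and a silyl group, whose silicon, Si8, bears three hydrogens. In both reactions the Si8-O1 bond forms and the Si8-N9 bond breaks. N9-C2 rises to a double bond, and C2-O1 drops to a single bond.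

The one group that differs stands on C2. The hydrogen member has a hydrogen atom there, and the 3-methoxyphenyl member has a six-membered aromatic ring, bonded to C2 through one ring carbon, with a methoxy group meta to that carbon. This group is attached directly to a reacting atom, and no bond to it forms or breaks in the drawn reaction. Each product is a silyl imidate: O1 links C2 to Si8, while N9 is bonded to C2 and to its methyl group.

Both kinds of energy rest on the geometries computed at B3LYP-D3(BJ)/def2-SVP, and the harmonic frequencies are computed there too; either member's barrier starts from the reactant at its lowest located minimum; all barriers here come from one level, B3LYP-D3(BJ)/def2-SVP, in the gas phase; gaps of 1.0 kcal/mol or less are left uncalled; a free energy here means 298.15 K and an ideal gas at 1 atm for every molecule.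

In electronic energy the barrier is 16.5 kcal/mol for the hydrogen member and 11.2 kcal/mol for the 3-methoxyphenyl member, a gap of 5.3 kcal/mol with the 3-methoxyphenyl member as the lower.

In free energy the calculation gives 16.6 kcal/mol for the hydrogen member and 11.2 kcal/mol for the 3-methoxyphenyl member; the gap is 5.4 kcal/mol, and the lower barrier is the 3-methoxyphenyl member's.

The barriers move by +0.1 kcal/mol for the hydrogen member and by 0.0 kcal/mol for the 3-methoxyphenyl member between electronic energy and free energy; the gap between the two, counted as the 3-methoxyphenyl member's barrier less the hydrogen member's, changes from -5.3 kcal/mol to -5.4 kcal/mol, by 0.1 kcal/mol.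

Taking the counted pairs of the class together, 236 pairs of 163 reactions, the sizes of the moves have these medians: 0.6 kcal/mol for a barrier, 0.5 kcal/mol for a gap; for eight of ten gaps the move is 1.2 kcal/mol or less; of the 158 pairs with a called gap in electronic energy the order is the same in free energy for 127, the other way round for 2 and too close to call for 29; this pair is one of those counted.

When a further pair of the class is taken up, take the gap in electronic energy as the estimate of the gap in free energy, usually to within 1.2 kcal/mol; a barrier by itself moves by 0.6 kcal/mol in the median, more than a gap (0.5 kcal/mol) but less than twice as far; how true the harmonic treatment is lies outside these numbers.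

This pair's gap moves by 0.1 kcal/mol, within the allowance of 1.2 kcal/mol; the order of the two holds, with the 3-methoxyphenyl member the lower in electronic energy as in free energy.

How often such an estimate holds was counted on some computed cases of the class; for further cases it may hold less often.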